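What do the drawings settle before any calculation is consulted? The reaction is `C[C:2](c1ccccc1)=[N+:7]=[N-:1].N#C[C:5]#[CH:8]>>C[C@:2]1(c2ccccc2)[N:7]=[N:1][CH:8]=[C:5]1C#N`, and a second version of it replaces one group. In `C[C:2](=[N+:7]=[N-:1])c1ccccc1`, C2 carries a methyl group and a phenyl group. In `C[C:2](C#N)=[N+:7]=[N-:1]`, C2 carries the methyl group and a cyano group. The other reactant is `[CH:8]#[C:5]C#N` in both cases, with a cyano group on C5 and a hydrogen on C8. Two bonds form, C2-C5 and N1-C8, and a ring of five atoms closes through C2, N7, N1, C8 and C5. The group that changes therefore stands directly on a reacting atom, and C2 is one end of a new bond. N1 is joined to C2 through N7, so the other new bond lies further from the change.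

Three things have to be known. How high is each barrier? What happens at C2-C5 in each transition state? And where does each reaction end?

The energies need a convention: the level is ωB97M-V/def2-TZVP//B3LYP-D3(BJ)/def2-SVP in the gas phase and the energies are given in electronic energy, unless something else is named; a barrier is counted from the separated molecules. Placing the two members side by side, from the phenyl member to the cyano member the barrier in electronic energy above the separated molecules at ωB97M-V/def2-TZVP//B3LYP-D3(BJ)/def2-SVP in the gas phase goes up by 5.8 kcal/mol, from 8.8 kcal/mol to 14.6 kcal/mol.

A barrier is one number, and the structure at the saddle point is a separate question. The changed group sits on C2. The bond to examine now is C2-C5. How long is it in each member? In the optimised structures, C2-C5 at the transition state of the phenyl member, 2.36 Å, is longer than that bond at the transition state of the cyano member, 2.32 Å. To see both new bonds at once, the phenyl member has 2.36 Å for C2-C5 and 2.12 Å for N1-C8 at the transition state of the phenyl member. The cyano member has 2.32 Å for C2-C5 and 2.14 Å for N1-C8 at the transition state of the cyano member.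

What about N1-C8, and how far has each new bond travelled? A definition comes in here: bond orders are Wiberg bond orders in the IAO basis, at B3LYP-D3(BJ)/def2-SVP. On these measures, the two members are about the same in the N1-C8 distance, the share of its change in bond order that C2-C5 has made and the share of its change in bond order that N1-C8 has made, all at the transition state.

A sceptic also wants to place each saddle point on the path as a whole. Where does it stand between reactants and product? In the calculation, the transition state is early in both members.

Where does the step end? The products are `C[C@]1(c2ccccc2)N=NC=C1C#N` and `C[C@]1(C#N)N=NC=C1C#N`, each holding the new ring with its nitrogen-nitrogen double bond. For these two end points, the reaction energy in electronic energy between the separate, relaxed molecules of the two sides at ωB97M-V/def2-TZVP//B3LYP-D3(BJ)/def2-SVP in the gas phase for the cyano member, -50.8 kcal/mol, is higher than that for the phenyl member, -55.4 kcal/mol.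

One check is left. What do the barriers look like at the level used for the geometries themselves? Computed there, the barrier in electronic energy above the separated molecules at B3LYP-D3(BJ)/def2-SVP in the gas phase for the phenyl member, 5.8 kcal/mol, is lower than that for the cyano member, 11.8 kcal/mol.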